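Study notes, one step: a carbon shift. The forecaster saw the two structures, the list of bonds that change, the level and the medium, and it saw no number from the calculation. So start with what the drawings give.

The reactant is `C/[C:4](N)=[C:3](\O)[C:2](=[O:6])[CH:7](C)O`. C4 carries a methyl group and the amino group and is double-bonded to C3, which bears a hydroxyl group. C3 is joined to the ketone carbon C2, whose oxygen is O6. C2 also holds C7, a saturated carbon with a methyl group, a hydroxyl group and one hydrogen. The product is `C[CH:7](O)[C:4](C)(N)[C:3](O)=[C:2]=[O:6]`: C7 is bonded to C4, which has become quaternary, and C2 is the middle carbon of a ketene that still has its hydroxyl group on C3. Reading the two drawings against each other, C7-C4 forms and C7-C2 breaks, C2-C3 rises to a double bond and C3-C4 drops to a single bond. No hydrogen moves, and C7 is the group that migrates.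

The forecaster reasoned that this kind of shift would be intrinsically hard. It argued that C7 would have to bridge two atoms that are not bonded to each other, with both partial bonds long and weak at once. It thought a saturated carbon would have no lone pair or pi system to stabilise that bridge. The forecaster expected the amino and hydroxyl groups to help somewhat, and it pictured C4 attacking C7 as the old bond loosened. The forecaster still judged that the step should be clearly uphill, since a conjugated system would be traded for a ketene and a quaternary centre. The forecaster concluded that an uphill step with this bridging geometry should have a late transition state. The forecaster guessed a value for the barrier and for each partial bond, and it expected C7-C4 to be somewhat shorter than C7-C2.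

Over to the calculation. What follows is electronic energy at M06-2X/def2-TZVP on geometries from B3LYP-D3(BJ)/def2-SVP in the gas phase wherever nothing else is named, with each barrier counted from the minimum at the reactant end of the path. How high is the climb? On the geometries optimised at B3LYP-D3(BJ)/def2-SVP, the saddle point's and those of the minima on both sides, the barrier in electronic energy above the minimum at the reactant end of the path in the gas phase comes to 82.1 kcal/mol at B3LYP-D3(BJ)/def2-SVP, 82.5 kcal/mol at ωB97M-V/def2-TZVP and 82.7 kcal/mol at M06-2X/def2-TZVP. The blind forecast of 48.0 kcal/mol for the barrier in electronic energy above the minimum at the reactant end of the path at M06-2X/def2-TZVP//B3LYP-D3(BJ)/def2-SVP in the gas phase lies 34.7 kcal/mol under the calculated value. Between the two ends of the path stands a reaction energy of 27.2 kcal/mol in electronic energy between the minima at the two ends of the path at M06-2X/def2-TZVP//B3LYP-D3(BJ)/def2-SVP in the gas phase.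

Next the geometry. The atoms C7, C2, C3 and C4 form a ring of four at the transition state, and C2-O6 lies outside it. The breaking bond has a C7-C2 distance of 1.53 Å at the reactant end of the path and a C7-C2 distance of 2.09 Å at the transition state. The forecast of 2.12 Å for C7-C2 is 0.03 Å longer than the calculated value and counts as a hit. The forming bond reaches a C7-C4 distance of 1.55 Å at the product end of the path, and the saddle point carries a C7-C4 distance of 2.43 Å at the transition state. The forecast of 2.08 Å for C7-C4 is 0.35 Å shorter than the calculated value.

Now the bonding. For everything from here on, the charges are IAO charges and the bond orders are of Wiberg's kind, in the IAO basis, at B3LYP-D3(BJ)/def2-SVP. The two bonds to the migrating carbon show a C7-C2 bond order of 0.40 at the transition state and a C7-C4 bond order of 0.25. The other three bonds on the list stand at a C2-C3 bond order of 1.55, a C2-O6 bond order of 1.73 and a C3-C4 bond order of 1.00.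

Charges, each atom beside itself: C7 has a charge of 0.07 e on C7 at the reactant end of the path and a charge of -0.04 e on C7 at the transition state. C4 has a charge of 0.14 e on C4 at the reactant end of the path and a charge of 0.23 e on C4 at the transition state. C2 has a charge of 0.27 e on C2 at the reactant end of the path and a charge of 0.28 e on C2 at the transition state.

What does the path look like? Along the path the bonds change in one stage, and the saddle point has a synchronicity of 0.63 at the transition state. How far along does that point stand? C7-C2 has covered 58% of the way to its product bond order at the transition state. C7-C4 has covered 27% of the way to its product bond order. On average the two forming and breaking bonds stand at 42% of their change in bond order. The blind forecast that the transition state would be late does not hold: the saddle point is central.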